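In `CN=[C:9]=[N:7]C.N#Cc1cccc([C:6](=[O:5])[OH:2])c1>>C/N=[C:9](/[NH:7]C)[O:5][C:6](c1cccc(C#N)c1)=[O:2]`, C9 stands between N7 and a second nitrogen, and each of these nitrogens carries a methyl group. On the other partner, C6 bears O5 as its carbonyl oxygen and O2 as its hydroxyl oxygen, and O2 carries H2. The ring on C6 has a cyano group meta to C6. Two bonds form, N7-H2 and C9-O5, and O2-H2 breaks. As drawn, C6-O2 rises to a double bond, O5-C6 drops to a single bond and N7-C9 drops to a single bond. As drawn, from left to right, this step is an addition of a carboxylic acid to a carbodiimide over a ring of six, giving the O-acylisourea.

From these structures, the forecaster reasoned that O5 would attack C9 while H2 would pass from O2 to N7. The forecaster argued that the cyclic arrangement of O2, H2, N7, C9, O5 and C6 should give the proton a comfortable geometry, and that such a geometry would ease the barrier. The forecaster reasoned that the meta cyano group should make H2 more acidic and should help its transfer. The forecaster expected O2-H2 to change before C9-O5, since partial protonation of N7 should activate C9 for attack by O5. The forecaster judged that both events would share one transition state with no intermediate, and that the path would run in one stage. The forecaster concluded that a partly made carbon-oxygen bond and an advanced proton at the saddle point would make the transition state central.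

The path can now be followed atom by atom. Unless something else is named, an energy here is an electronic energy at B3LYP-D3(BJ)/def2-SVP in the gas phase, and a barrier is counted from the complex of the two partners. Charges are IAO charges and bond orders are Wiberg bond orders in the IAO basis. Start with H2 and its two neighbours N7 and O2: at 25% of the stretch of the path in which the bonds change the electronic energy at B3LYP-D3(BJ)/def2-SVP in the gas phase is 13.0 kcal/mol above the complex of the two partners, with N7-H2 at 1.23 Å (bond order 0.48), C9-O5 at 2.21 Å (0.14), O2-H2 at 1.27 Å (0.38).

Where does the transition state lie? The transition state comes at 31% of the stretch of the path in which the bonds change.

How high does it stand? The calculation gives a barrier of 14.9 kcal/mol in electronic energy above the complex of the two partners at ωB97M-V/def2-TZVP//B3LYP-D3(BJ)/def2-SVP in the gas phase. For the energies of the path itself it gives a barrier of 13.5 kcal/mol in electronic energy above the complex of the two partners at B3LYP-D3(BJ)/def2-SVP in the gas phase. The blind forecast of 15.0 kcal/mol for the barrier in electronic energy above the complex of the two partners at B3LYP-D3(BJ)/def2-SVP in the gas phase lies 1.5 kcal/mol over the calculated value and counts as a hit.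

How far have the three bonds moved at that saddle point? The blind forecast that the transition state would be central holds: the three forming and breaking bonds have made 52% of their change in bond order at the transition state, on average: by that measure (under 40% early, over 60% late) it is central; where it lies on the way, in per cent of the stretch, is another measure.

Turn now to O5 and C9, with H2 still in view: at 51% of the stretch of the path in which the bonds change the electronic energy at B3LYP-D3(BJ)/def2-SVP in the gas phase is 11.4 kcal/mol above the complex of the two partners, with N7-H2 at 1.05 Å (bond order 0.73), C9-O5 at 1.86 Å (0.44), O2-H2 at 1.58 Å (0.15). The point at 51% of that stretch is not the path's end: its energy stands 16.9 kcal/mol above the minimum at the product end of the path. The step has a reaction energy of -5.5 kcal/mol in electronic energy between the minima at the two ends of the path at B3LYP-D3(BJ)/def2-SVP in the gas phase.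

Do the bonds change together or one after the other? The blind forecast that O2-H2 would change before C9-O5 along the path holds: along the path C9-O5 lags behind O2-H2. Along the path O2-H2 and N7-H2 change together. The blind forecast that the path would run in one stage holds: along the path the bonds change in one stage.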